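In `C/[CH:1]=[CH:2]/[CH2:5][O:7]/[CH:4]=[CH:6]/C1CCCC1` an oxygen atom, O7, links an allyl unit to a vinyl unit. C1 carries a methyl group, C6 carries a cyclopentyl ring, and both double bonds are drawn trans. On the way to `C[C@H:1]([CH:2]=[CH2:5])[C@H:6](C1CCCC1)[CH:4]=[O:7]` the C6-C1 bond forms and the O7-C5 bond breaks. C4-O7 rises to a double bond, as does C5-C2, while C6-C4 drops to a single bond, as does C2-C1. O7 thereby ends as the oxygen of an aldehyde, and C1 and C6 become stereocentres. At the transition state the reacting atoms form a ring of six atoms in a chair shape.

The forecaster reasoned that alkyl groups on the two carbons that join would add some resistance to bond formation, and it reasoned that they would offer no electronic help. The barrier was therefore expected near the usual value for such rearrangements or slightly above it. For the reaction energy, the forecaster argued that the driving force should come from trading a carbon-oxygen single bond and a carbon-carbon double bond for a carbonyl group and a carbon-carbon single bond. It reasoned that the loss of two disubstituted alkenes and of the enol ether, against only a terminal alkene gained, would trim the energy released.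

A convention comes before any number: unless something else is named, an energy here is an electronic energy at ωB97M-V/def2-TZVP on geometries from B3LYP-D3(BJ)/def2-SVP in the gas phase, and a barrier is counted from the reactant at its lowest located minimum. For the height of the saddle point, the blind forecast of 29.0 kcal/mol for the barrier in electronic energy above the reactant at its lowest located minimum at ωB97M-V/def2-TZVP//B3LYP-D3(BJ)/def2-SVP in the gas phase came out 4.5 kcal/mol too low. Across the whole step, the blind forecast of -17.0 kcal/mol for the reaction energy in electronic energy between the separate, relaxed molecules of the two sides at ωB97M-V/def2-TZVP//B3LYP-D3(BJ)/def2-SVP in the gas phase came out 2.3 kcal/mol too low.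

The same saddle point can be quoted in other kinds of energy. Zero-point energy is the vibrational energy that a molecule keeps even in its lowest vibrational state. With it included, the calculation gives a barrier in electronic energy with zero-point energy above the reactant at its lowest located minimum at ωB97M-V/def2-TZVP//B3LYP-D3(BJ)/def2-SVP in the gas phase that comes to 32.4 kcal/mol. Thermal terms come next, and going from electronic energy to enthalpy at B3LYP-D3(BJ)/def2-SVP in the gas phase lowers the barrier, counted from the reactant at its lowest located minimum, by 1.7 kcal/mol. For the harmonic free energy, going from electronic energy to free energy (harmonic, 1 atm) at B3LYP-D3(BJ)/def2-SVP in the gas phase raises the barrier, counted from the reactant at its lowest located minimum, by 1.5 kcal/mol. Treating the low modes separately yields a barrier in free energy (low modes after Grimme, 1 atm) above the reactant at its lowest located minimum at ωB97M-V/def2-TZVP//B3LYP-D3(BJ)/def2-SVP in the gas phase that comes to 33.8 kcal/mol. With the standard state changed, the result is a barrier in free energy (low modes after Grimme, 1 M) above the reactant at its lowest located minimum at ωB97M-V/def2-TZVP//B3LYP-D3(BJ)/def2-SVP in the gas phase that comes to 33.8 kcal/mol.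

The level of theory is the remaining choice: on the geometries optimised at B3LYP-D3(BJ)/def2-SVP, the saddle point's and those of the minima on both sides, the barrier in electronic energy above the reactant at its lowest located minimum in the gas phase comes to 27.4 kcal/mol at B3LYP-D3(BJ)/def2-SVP, 26.5 kcal/mol at B3LYP-D3(BJ)/def2-TZVP, 32.0 kcal/mol at ωB97X-D/6-311+G(d,p), 33.5 kcal/mol at ωB97X-D/def2-TZVP and 33.5 kcal/mol at ωB97M-V/def2-TZVP.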